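Two bonds have to break in `FC(F)(F)[n:3]1[n:9][cH:7][n:2][n:5]1>>FC(F)(F)[N-:3][N+:9]#[CH:7].[N:2]#[N:5]`: C7-N2 and N3-N5. The step drawn here, read from left to right, is a loss of dinitrogen from a 2-substituted tetrazole to a nitrile imine. Take the drawing first, and trust only what it shows. The reactant `FC(F)(F)[n:3]1[n:9][cH:7][n:2][n:5]1` is a five-membered ring of one carbon and four nitrogens, running N3, N9, C7, N2, N5 and back to N3. The trifluoromethyl group stands on N3, and a hydrogen on C7. Cut C7-N2 and N3-N5 and the ring falls into two fragments. N3 parts from N5 and C7 from N2, while N9 keeps both of its neighbours, N3 and C7. N2 and N5 leave as `[N:2]#[N:5]`, joined by a triple bond. The other fragment, `FC(F)(F)[N-:3][N+:9]#[CH:7]`, keeps the chain N3, N9, C7 with the trifluoromethyl group on N3. It is drawn with a triple bond between N9 and C7, a formal negative charge on N3 and a formal positive charge on N9. So far this is bookkeeping. It leaves open how high the path runs, where its top lies and in what order the two bonds go. For those the calculation has to speak, on stated terms.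

Unless something else is named, barriers are counted from the minimum at the reactant end of the path and given in electronic energy, in the gas phase, at B3LYP-D3(BJ)/def2-SVP. The charges are IAO charges and the bond orders are of Wiberg's kind, in the IAO basis.

Start with the two bonds in question: how long are C7-N2 and N3-N5 on the path, and at what energy? 1% into the stretch of the path in which the bonds change, the electronic energy at B3LYP-D3(BJ)/def2-SVP in the gas phase stands at 7.8 kcal/mol above the minimum at the reactant end of the path; C7-N2 is 1.37 Å long (bond order 1.30), N3-N5 is 1.44 Å long (1.14).

Do C7-N2 and N3-N5 break together, or one after the other? Along the path C7-N2 lags behind N3-N5. The path runs in two stages through a single transition state, with no minimum between them. And by which point has each bond reached the midpoint of its change? N3-N5 has made half of its change by 29% of the stretch of the path in which the bonds change; C7-N2 has made half of its change by 66% of that stretch.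

Where, then, does the transition state lie? The transition state lies at 70% of that stretch. How high is it? The calculation finds a barrier that comes to 33.2 kcal/mol above the minimum at the reactant end of the path, in electronic energy at B3LYP-D3(BJ)/def2-SVP in the gas phase. Beside it stands a barrier that comes to 38.4 kcal/mol above the minimum at the reactant end of the path, in electronic energy at ωB97M-V/def2-TZVP//B3LYP-D3(BJ)/def2-SVP in the gas phase. How far have the breaking bonds come there? The two breaking bonds have made 70% of their change in bond order at the transition state, on average: by that measure (under 40% early, over 60% late) it is late; where it lies on the way, in per cent of the stretch, is another measure.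

What remains of C7-N2 and N3-N5 near the close of the stretch? 98% into the stretch of the path in which the bonds change, the electronic energy at B3LYP-D3(BJ)/def2-SVP in the gas phase stands at 20.6 kcal/mol above the minimum at the reactant end of the path; C7-N2 is 2.35 Å long (bond order 0.09), N3-N5 is 2.49 Å long (0.06). At 98% of that stretch the path is not yet at its end: the energy there lies 10.3 kcal/mol above the minimum at the product end of the path. For the whole step the calculation gives a reaction energy of 10.3 kcal/mol between the minima at the two ends of the path, in electronic energy at B3LYP-D3(BJ)/def2-SVP in the gas phase.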